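`C[S:4][O:5][C@H:9](C(F)(F)F)[C:3]#[CH:6]`

The sulfur S4 of `C[S:4][O:5][C@H:9](C(F)(F)F)[C:3]#[CH:6]` carries a methyl group and is bonded to O5. O5 is bonded in turn to C9, which bears the trifluoromethyl group and one hydrogen and stands next to the alkyne carbon C3. The other alkyne carbon, C6, is the terminal one and carries a hydrogen. The step as drawn is `C[S:4][O:5][C@H:9](C(F)(F)F)[C:3]#[CH:6]>>C[S@@:4]([CH:6]=[C:3]=[CH:9]C(F)(F)F)=[O:5]`. As drawn, from left to right, this step is a [2,3]-sigmatropic rearrangement of a propargylic sulfenate to an allenyl sulfoxide. Read from the two sides of the arrow, the new bond C6-S4 forms and C9-O5 breaks. The triple bond C6-C3 becomes a double bond, C3-C9 rises to a double bond and O5-S4 gains double-bond character. S4, O5, C9, C3 and C6 make up the ring of five atoms at the transition state.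

The forecaster reasoned that the trifluoromethyl group would pull electron density away from the carbon whose bond to oxygen breaks. That pull was expected to raise the barrier somewhat. The forecaster judged that the strong sulfinyl bond would more than repay the loss of the weak sulfenate linkage and the penalty of making the allene. A clearly exothermic step was expected on that account.

A number needs a convention: unless something else is named, barriers are counted from the reactant at its lowest located minimum and given in electronic energy, in the gas phase, at ωB97M-V/def2-TZVP//B3LYP-D3(BJ)/def2-SVP. The calculation gives a 19.9 kcal/mol barrier in electronic energy above the reactant at its lowest located minimum at ωB97M-V/def2-TZVP//B3LYP-D3(BJ)/def2-SVP in the gas phase. The blind forecast of 23.0 kcal/mol for the barrier in electronic energy above the reactant at its lowest located minimum at ωB97M-V/def2-TZVP//B3LYP-D3(BJ)/def2-SVP in the gas phase was 3.1 kcal/mol too high. A second starting point is the minimum at the reactant end of the path, and counted from there the climb is a 19.9 kcal/mol barrier in electronic energy above the minimum at the reactant end of the path at ωB97M-V/def2-TZVP//B3LYP-D3(BJ)/def2-SVP in the gas phase.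

The level of theory is the next thing to vary. Keeping the structures of the saddle point and of the minima on both sides as B3LYP-D3(BJ)/def2-SVP gave them, the barrier in electronic energy above the reactant at its lowest located minimum in the gas phase is 19.3 kcal/mol at B3LYP-D3(BJ)/def2-SVP, 25.2 kcal/mol at M06-2X/6-31G(d), 21.9 kcal/mol at M06-2X/def2-TZVP, 24.7 kcal/mol at ωB97X-D/def2-SVP and 19.9 kcal/mol at ωB97M-V/def2-TZVP. Each shift below is taken against the level that gave the geometries. Taking the functionals in turn, in electronic energy in the gas phase, the change from B3LYP-D3(BJ)/def2-SVP to M06-2X/6-31G(d)//B3LYP-D3(BJ)/def2-SVP raises the barrier, counted from the reactant at its lowest located minimum, by 5.9 kcal/mol. Likewise, in electronic energy in the gas phase, the change from B3LYP-D3(BJ)/def2-SVP to M06-2X/def2-TZVP//B3LYP-D3(BJ)/def2-SVP raises the barrier, counted from the reactant at its lowest located minimum, by 2.6 kcal/mol. In the same comparison, in electronic energy in the gas phase, the change from B3LYP-D3(BJ)/def2-SVP to ωB97X-D/def2-SVP//B3LYP-D3(BJ)/def2-SVP raises the barrier, counted from the reactant at its lowest located minimum, by 5.4 kcal/mol.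

The continuum media come last. In the first of four such comparisons, going from the gas phase to a conductor-like polarizable continuum model of toluene at B3LYP-D3(BJ)/def2-SVP, in electronic energy, moves the barrier, counted from the reactant at its lowest located minimum, by 0.3 kcal/mol: the two values count as about the same. In the second, going from the gas phase to the SMD (solvation model based on density) continuum model of toluene at B3LYP-D3(BJ)/def2-SVP, in electronic energy, moves the barrier, counted from the reactant at its lowest located minimum, by 0.6 kcal/mol: the two values count as about the same. In the third, going from the gas phase to a conductor-like polarizable continuum model of acetonitrile at B3LYP-D3(BJ)/def2-SVP, in electronic energy, moves the barrier, counted from the reactant at its lowest located minimum, by 0.6 kcal/mol: the two values count as about the same. In the fourth, going from the gas phase to the SMD (solvation model based on density) continuum model of acetonitrile at B3LYP-D3(BJ)/def2-SVP, in electronic energy, moves the barrier, counted from the reactant at its lowest located minimum, by 0.8 kcal/mol: the two values count as about the same.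

Where the step leads is the last question. The step ends with a -5.3 kcal/mol reaction energy in electronic energy between the reactant and the product, each at its lowest located minimum at ωB97M-V/def2-TZVP//B3LYP-D3(BJ)/def2-SVP in the gas phase. The blind forecast of -20.0 kcal/mol for the reaction energy in electronic energy between the reactant and the product, each at its lowest located minimum at ωB97M-V/def2-TZVP//B3LYP-D3(BJ)/def2-SVP in the gas phase was 14.7 kcal/mol too low. The path has a -5.3 kcal/mol reaction energy in electronic energy between the minima at the two ends of the path at ωB97M-V/def2-TZVP//B3LYP-D3(BJ)/def2-SVP in the gas phase. The same path also shows a 4.5 kcal/mol reaction energy in electronic energy between the minima at the two ends of the path at B3LYP-D3(BJ)/def2-SVP in the gas phase.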